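Which groups sit on the reacting atoms? The structures as drawn are `[N-:2]=[N+:4]=[O:6].C[C:8](C)=[CH:9]C1CC1>>C[C:8]1(C)[N:2]=[N:4][O:6][C@H:9]1C1CC1`.

The step drawn here, read from left to right, is a 1,3-dipolar cycloaddition of nitrous oxide to an alkene.

C8 of the alkene carries two methyl groups. C9, its partner across the double bond, carries one hydrogen and a cyclopropyl group, a carbocycle of three atoms. In nitrous oxide the chain runs N2, N4, O6, with a formal negative charge on N2 and a formal positive charge on N4.

Which atom of nitrous oxide meets which alkene carbon? O6 bonds to C9, the carbon with the cyclopropyl group, and N2 bonds to C8, the carbon with the two methyl groups. Two bonds form, O6-C9 and N2-C8.

What becomes of the bonds already there? C8-C9 drops to a single bond, and O6-N4 drops to a single bond.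

What shape do the reacting atoms take? At the saddle point they form a ring of five atoms.

What does the product show at these atoms? N2 and N4 are joined by a double bond and carry no formal charge, and C9 is a stereocentre drawn with a defined configuration.

A solvent model enters by single points alone, on the geometries optimised in the gas phase; all barriers rest on electronic energies from B3LYP-D3(BJ)/def2-SVP; every barrier is taken from the separated molecules. This step's barrier stands at 23.1 kcal/mol in a conductor-like polarizable continuum model of acetonitrile and at 22.0 kcal/mol in the SMD (solvation model based on density) continuum model of acetonitrile: the change of model shifts the barrier by -1.1 kcal/mol. Taking the 284 counted steps of the class together, the median shift of the barrier is -1.5 kcal/mol; eight of ten lie between -1.9 kcal/mol and -1.2 kcal/mol; this step belongs to those counted and lies above that span. When a further step of the class is taken up, take 1.5 kcal/mol off the value in the conductor-like model of acetonitrile, and the result estimates that step's barrier in the SMD model of acetonitrile, the margin being 0.4 kcal/mol, the farthest that the span runs from its median; the margin speaks of the shift alone and leaves open whether either model is right. On the present step 23.1 kcal/mol less 1.5 kcal/mol comes out at 21.6 kcal/mol; the calculation in the SMD model of acetonitrile gives 22.0 kcal/mol, so that 0.4 kcal/mol lies between the two, inside the margin; with nothing taken off the gap would be 1.1 kcal/mol; the margin goes by the span's longer side, so a step past the end that lies nearer the median may still be inside it.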